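What the forecaster had in hand was the pair of drawn structures, the list of bonds that change, and the method to be used; no energy, length or bond order of the calculation was available to it. The reactant `C[C:4]1=[C:3]=[N:2][CH2:7][O:6][CH2:8]1` is a six-membered ring in which C4, C3 and N2 form a cumulated unit, with a methyl group on C4. N2 is joined to the methylene C7, C7 to O6, O6 to the methylene C8, and C8 back to C4. The products are `[O:6]=[CH2:7]` and `C[C:4]([C:3]#[N:2])=[CH2:8]`. Read off these drawings, C7-N2 breaks and C8-O6 breaks, C7-O6 rises to a double bond, C8-C4 rises to a double bond, C3-N2 rises to a triple bond, and C3-C4 drops to a single bond. The six reacting atoms are the atoms of the ring itself.

The forecaster reasoned that a cumulated unit forced into a small ring stores energy. It reasoned further that the products gain a cyano group and a carbonyl double bond, both of which it judged very stable. The step should therefore release much energy, and the barrier was expected to be low for a pericyclic cleavage of two single bonds. On the geometry, the forecaster argued that nitrogen is the nucleophilic end and would pair tightly with the electrophilic carbon of the carbonyl fragment. The oxygen-to-carbon contact was expected to be the weaker pairing, so that C8-O6 should be stretched further than C7-N2 at the saddle point. The forecaster concluded that a reaction releasing so much energy should have a transition state like the reactant, with both bonds expected to be only moderately extended.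

The geometry comes before any energy. At the start of the computed path the optimised structure has C7-N2 at 1.51 Å at the reactant end of the path and C8-O6 at 1.45 Å. The saddle point, which carries a single imaginary frequency of 425i cm-1, shows C7-N2 at 2.04 Å at the transition state. For this nitrogen-carbon distance, the forecast of 1.98 Å for C7-N2 was 0.06 Å too short, which counts as a hit. The other breaking bond appears as C8-O6 at 1.64 Å. The forecast of 2.15 Å for C8-O6 was 0.51 Å too long.

Lengths alone leave open how much bonding remains, and for that a convention is needed: the charges are IAO charges and the bond orders are of Wiberg's kind, in the IAO basis, at B3LYP-D3(BJ)/def2-SVP. Within it, the saddle point has C7-N2 with a bond order of 0.40 at the transition state and C8-O6 with a bond order of 0.66. Expressed as progress, C7-N2 has made 56% of its change in bond order, and C8-O6 has made 30% of its change in bond order. The calculation also reports a synchronicity of 0.69 at the transition state, and the path runs in one stage.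

The question of height remains. As to conventions, the level is ωB97M-V/def2-TZVP//B3LYP-D3(BJ)/def2-SVP in the gas phase and the energies are given in electronic energy, unless something else is named; a barrier is counted from the minimum at the reactant end of the path. The fragmentation comes with a -31.8 kcal/mol reaction energy in electronic energy between the minima at the two ends of the path at ωB97M-V/def2-TZVP//B3LYP-D3(BJ)/def2-SVP in the gas phase. The climb to the saddle point comes out as a barrier of 10.9 kcal/mol in electronic energy above the minimum at the reactant end of the path at ωB97M-V/def2-TZVP//B3LYP-D3(BJ)/def2-SVP in the gas phase. Against this value, the blind forecast of 20.0 kcal/mol for the barrier in electronic energy above the minimum at the reactant end of the path at ωB97M-V/def2-TZVP//B3LYP-D3(BJ)/def2-SVP in the gas phase was 9.1 kcal/mol too high.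

Where the saddle point lies between the two ends can be judged from the bond orders: the two breaking bonds have made 43% of their change in bond order on average at the transition state. Concerning the position along the path, the blind forecast that the transition state would be early does not hold: this is a central transition state.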